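Start at the reactant end, every bond still as drawn: `c1ccc([N-:8][N+:4]#[CH:7])cc1.c1ccc([C:9]#[CH:6])nc1>>c1ccc(-[n:8]2[n:4][cH:7][cH:6][c:9]2-c2ccccn2)cc1`.

Two molecules stand on the left. One has a phenyl ring on N8, which carries the formal negative charge. N8 is bonded to N4, which carries the formal positive charge, and N4 is triply bonded to C7, a carbon with one hydrogen. In the other molecule, C9 and C6 are joined by a triple bond. C6 is the terminal carbon and holds a hydrogen, and C9 carries a pyridine ring, attached through the ring carbon next to the ring nitrogen.

As drawn, from left to right, this step is a 1,3-dipolar cycloaddition of a nitrile imine to an alkyne.

One molecule stands on the right, with a new ring of five atoms. Going round it: N8, N4, C7, C6, C9, and back to N8. Two bonds form. C7-C6 ties C7 to the terminal carbon, and N8-C9 ties the phenyl-bearing nitrogen to the carbon that bears the pyridine ring. So the phenyl ring and the pyridine ring end up on neighbouring ring atoms, N8 and C9. The drawing of the product has no formal charges. C7-N4 and C6-C9, each drawn triple on the left, are ring bonds on the right, and N4-N8 is a ring bond too.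

Open for now: how high the climb is, where on the path its top lies, and how the two new bonds share out the change.

Two conventions for these notes. First, the charges are IAO charges and the bond orders are of Wiberg's kind, in the IAO basis. Second, unless something else is named, barriers are counted from the complex of the two partners and given in electronic energy, in the gas phase, at B3LYP-D3(BJ)/def2-SVP.

Keep an eye on the pair C7-C6 and N8-C9 from here on. 1% of the way along the stretch of the path in which the bonds change, the electronic energy at B3LYP-D3(BJ)/def2-SVP in the gas phase lies 6.3 kcal/mol above the complex of the two partners; C7-C6 measures 2.51 Å (bond order 0.10), N8-C9 measures 2.81 Å (0.05).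

Where does the transition state lie? The transition state is reached at 14% of the stretch of the path in which the bonds change. How high is it? The calculation finds a barrier of 8.7 kcal/mol at B3LYP-D3(BJ)/def2-SVP in the gas phase, in electronic energy, above the complex of the two partners. Right beside it goes a barrier of 12.2 kcal/mol at ωB97M-V/def2-TZVP//B3LYP-D3(BJ)/def2-SVP in the gas phase, in electronic energy, above the complex of the two partners.

How far have the two forming bonds come at that point? Early or late is judged here by the bond orders: on average the two forming bonds have come 14% of their way at the transition state (early under 40%, late over 60%), which makes it early; the place on the way, in per cent of the stretch, is a second measure.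

Do C7-C6 and N8-C9 change together or one after the other? Along the path N8-C9 lags behind C7-C6. Where along the stretch does each reach the midpoint of its change? C7-C6 reaches half of its change at 32% of the stretch of the path in which the bonds change, and N8-C9 reaches half of its change at 67% of that stretch. The path has a single stage.

Now C7-C6 and N8-C9 again. 75% of the way along the stretch of the path in which the bonds change, the electronic energy at B3LYP-D3(BJ)/def2-SVP in the gas phase lies 46.3 kcal/mol below the complex of the two partners; C7-C6 measures 1.47 Å (bond order 1.13), N8-C9 measures 1.91 Å (0.75). At 75% of that stretch the path is not yet at its end: the energy there lies 54.2 kcal/mol above the minimum at the product end of the path. For the step as a whole, the calculation has a reaction energy of -100.5 kcal/mol at B3LYP-D3(BJ)/def2-SVP in the gas phase, in electronic energy, between the minima at the two ends of the path.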